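`C[Si](C)(C)C[C@H:8]1[CH2:2][CH2:3][C:5]1=O`

A: Start with the ring. C5 carries the carbonyl oxygen, C8 beside it carries a trimethylsilylmethyl group, and C2 and C3 are plain ring methylenes.

B: And the step itself?

A: As drawn it is `C[Si](C)(C)C[C@H:8]1[CH2:2][CH2:3][C:5]1=O>>C[Si](C)(C)C[CH:8]=[CH2:2].O=[C:5]=[CH2:3]`. C3-C2 and C8-C5 break, C8 and C2 end up in the alkene, and C3 and C5 end up in the ketene. As drawn, from left to right, this step is a [2+2] cycloreversion of a cyclobutanone to a ketene and an alkene.

B: What would one expect from the structures alone?

A: The forecaster mistakenly reasoned that a concerted opening would be formally forbidden, though the ketene-alkene cycloaddition and its reverse have a thermally allowed concerted path, and it expected a barrier set by cleaving two strong carbon-carbon bonds. The forecaster reasoned that the silicon atom beta to C8 would stabilise the centre developing there, and it expected this to pull the barrier down.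

B: And the two sides of the reaction?

A: The forecaster judged that the gain from opening the four-membered ring would be offset by trading two single bonds for two pi bonds. It expected the products to lie above the reactant.

B: Then to the energies.

A: Agreed: what follows is electronic energy at ωB97M-V/def2-TZVP on geometries from B3LYP-D3(BJ)/def2-SVP in the gas phase wherever nothing else is named, with each barrier counted from the reactant at its lowest located minimum. The calculation places the saddle point at a 56.2 kcal/mol barrier in electronic energy above the reactant at its lowest located minimum at ωB97M-V/def2-TZVP//B3LYP-D3(BJ)/def2-SVP in the gas phase. The blind forecast of 48.0 kcal/mol for the barrier in electronic energy above the reactant at its lowest located minimum at ωB97M-V/def2-TZVP//B3LYP-D3(BJ)/def2-SVP in the gas phase came out 8.2 kcal/mol too low. For the separated products there is a 26.0 kcal/mol reaction energy in electronic energy between the separate, relaxed molecules of the two sides at ωB97M-V/def2-TZVP//B3LYP-D3(BJ)/def2-SVP in the gas phase. The blind forecast of 22.0 kcal/mol for the reaction energy in electronic energy between the separate, relaxed molecules of the two sides at ωB97M-V/def2-TZVP//B3LYP-D3(BJ)/def2-SVP in the gas phase came out 4.0 kcal/mol too low.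

B: That barrier is bare electronic energy. What comes next?

A: Zero-point energy enters with a 53.7 kcal/mol barrier in electronic energy with zero-point energy above the reactant at its lowest located minimum at ωB97M-V/def2-TZVP//B3LYP-D3(BJ)/def2-SVP in the gas phase. Enthalpy brings a 53.9 kcal/mol barrier in enthalpy above the reactant at its lowest located minimum at ωB97M-V/def2-TZVP//B3LYP-D3(BJ)/def2-SVP in the gas phase.

B: And the free energy of activation?

A: That is the difference in free energy between the saddle point and the reactant minimum, at a chosen temperature and standard state. Taken harmonically, the climb comes to a 53.6 kcal/mol barrier in free energy (harmonic, 1 atm) above the reactant at its lowest located minimum at ωB97M-V/def2-TZVP//B3LYP-D3(BJ)/def2-SVP in the gas phase. Treating the low modes after Grimme leads to a 53.7 kcal/mol barrier in free energy (low modes after Grimme, 1 atm) above the reactant at its lowest located minimum at ωB97M-V/def2-TZVP//B3LYP-D3(BJ)/def2-SVP in the gas phase.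

B: What about the standard state?

A: The harmonic treatment there yields a 53.6 kcal/mol barrier in free energy (harmonic, 1 M) above the reactant at its lowest located minimum at ωB97M-V/def2-TZVP//B3LYP-D3(BJ)/def2-SVP in the gas phase. With the Grimme treatment the step has a 53.7 kcal/mol barrier in free energy (low modes after Grimme, 1 M) above the reactant at its lowest located minimum at ωB97M-V/def2-TZVP//B3LYP-D3(BJ)/def2-SVP in the gas phase.

B: Now keep the geometries and change the functional. What then?

A: Side by side, with the saddle point and the minima on both sides kept as optimised at B3LYP-D3(BJ)/def2-SVP, the barrier in electronic energy above the reactant at its lowest located minimum in the gas phase comes to 52.8 kcal/mol at B3LYP-D3(BJ)/def2-SVP, 53.3 kcal/mol at B3LYP/6-31G(d), 58.1 kcal/mol at M06-2X/6-31G(d), 57.1 kcal/mol at ωB97X-D/def2-TZVP and 56.2 kcal/mol at ωB97M-V/def2-TZVP. Measured from the geometry's own level, going from B3LYP-D3(BJ)/def2-SVP to M06-2X/6-31G(d)//B3LYP-D3(BJ)/def2-SVP, in electronic energy in the gas phase, raises the barrier, counted from the reactant at its lowest located minimum, by 5.3 kcal/mol. Going from B3LYP-D3(BJ)/def2-SVP to ωB97X-D/def2-TZVP//B3LYP-D3(BJ)/def2-SVP, in electronic energy in the gas phase, raises the barrier, counted from the reactant at its lowest located minimum, by 4.3 kcal/mol. Going from B3LYP-D3(BJ)/def2-SVP to B3LYP/6-31G(d)//B3LYP-D3(BJ)/def2-SVP, in electronic energy in the gas phase, moves the barrier, counted from the reactant at its lowest located minimum, by 0.5 kcal/mol, which counts as about the same.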